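Exam question: trace the step `C/[CH:1]=[CH:4]\OC(F)(F)F.N#Cc1ccc([C:8](=[O:6])[O:5][OH:7])cc1>>C[C@@H:1]1[C@H:4](OC(F)(F)F)[O:7]1.N#Cc1ccc([C:8]([OH:6])=[O:5])cc1` along its path, from the reactant end to the product end.

In the alkene, C1 carries a methyl group and a hydrogen, C4 carries a hydrogen and the oxygen of the trifluoromethoxy group, and the double bond joins C1 to C4. In the peracid, O7 is the outer oxygen of the peroxy unit and carries H7, and its neighbour O5 is bonded to C8. C8 also bears the carbonyl oxygen O6 and a benzene ring, and the cyano group stands para to C8 on that ring.

As drawn, from left to right, this step is an epoxidation of an alkene by a peracid (the Prilezhaev reaction).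

Read off the drawing, three bonds form: C1-O7, C4-O7 and H7-O6. Two bonds break: O7-H7 and O7-O5. In the drawn products, O7 bridges C1 and C4, and the former H7 is bonded to O6. C1-C4 drops to a single bond, C8-O6 drops to a single bond and O5-C8 rises to a double bond. The drawn epoxide is a three-membered ring of two carbons and one oxygen, and the drawn acid keeps its benzene ring and its cyano group.

Two conventions apply from here on: energies are given in electronic energy at B3LYP-D3(BJ)/def2-SVP in the gas phase, unless something else is named, and a barrier is counted from the complex of the two partners, and by bond order is meant the Wiberg bond order in the IAO basis, by charge the IAO charge.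

Along the path, the atoms to watch are O5 and O7, and the distances from O7 to C1 and to C4. 26% into the stretch of the path in which the bonds change, the electronic energy at B3LYP-D3(BJ)/def2-SVP in the gas phase stands at 16.6 kcal/mol above the complex of the two partners; C1-O7 is 2.21 Å long (bond order 0.19), C4-O7 is 2.19 Å long (0.18), H7-O6 is 1.64 Å long (0.14), O7-H7 is 1.00 Å long (0.72), O7-O5 is 1.72 Å long (0.66).

Where does the transition state lie? The transition state lies at 37% of the stretch of the path in which the bonds change.

How high does it stand? The calculation gives a 17.8 kcal/mol barrier in electronic energy above the complex of the two partners at B3LYP-D3(BJ)/def2-SVP in the gas phase. It also gives a 27.0 kcal/mol barrier in electronic energy above the complex of the two partners at ωB97M-V/def2-TZVP//B3LYP-D3(BJ)/def2-SVP in the gas phase.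

How far have the forming and breaking bonds come at that point? The several forming and breaking bonds have made 26% of their change in bond order at the transition state, on average: by that measure (under 40% early, over 60% late) it is early; where it lies on the way, in per cent of the stretch, is another measure.

Which of the two bonds from O7 to the alkene carbons has come further there? At the transition state, C1-O7 and C4-O7 are about equally far along.

And how do the two bonds that break compare there? O7-O5 is further along than O7-H7 at the transition state.

Do the bonds change together or one after the other? Along the path O7-O5 changes before O7-H7. On the carbon side, along the path C1-O7 changes before H7-O6. As for H7, along the path H7-O6 and O7-H7 change together. Along the path the bonds change in one stage.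

Look now at H7, between O7 and O6, and at the ring atoms C1, C4 and O7. 98% into the stretch of the path in which the bonds change, the electronic energy at B3LYP-D3(BJ)/def2-SVP in the gas phase stands at 35.4 kcal/mol below the complex of the two partners; C1-O7 is 1.56 Å long (bond order 0.85), C4-O7 is 1.55 Å long (0.86), H7-O6 is 1.00 Å long (0.70), O7-H7 is 1.61 Å long (0.15), O7-O5 is 2.33 Å long (0.02).

At 98% of that stretch the path is not yet at its end: the energy there lies 20.6 kcal/mol above the minimum at the product end of the path. For the whole step the calculation assigns a -56.0 kcal/mol reaction energy in electronic energy between the minima at the two ends of the path at B3LYP-D3(BJ)/def2-SVP in the gas phase.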